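Start at the reactant end of the path, with every bond still as drawn. The starting material is `C/N=[O+]/[CH-]C[C@H](C)C(=O)O`, or with labels on the reacting atoms `C/[N:1]=[O+:2]/[CH-:3]C[C@H:5](C)[C:7](=O)O`. Reading along the chain: a methyl group sits on N1, N1 is drawn with a double bond to O2, and O2 carries a formal positive charge. O2 is bonded to C3, which carries the formal negative charge. A methylene group links C3 to C5. C5 holds a methyl group and the carboxylic acid carbon C7.

The product is `CC1CC1ON(C)C(=O)O`, with labels `C[N:1]([O:2][CH:3]1C[CH:5]1C)[C:7](=O)O`. It contains a three-membered carbon ring made of C3, the methylene carbon and C5. O2 hangs on that ring at C3 and is bonded to N1, which now carries both its methyl group and the acid carbon C7.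

Setting the two drawings side by side gives the list of changes. C3-C5 forms, and that closes the ring. N1-C7 forms, which puts the acid group on nitrogen. C5-C7 breaks, which releases the acid group from carbon. So the acid group moves from C5 to N1 while C3 takes the place it leaves on C5.

That leaves several questions open. How high is the climb? Where on the way does the top lie? Does the acid group arrive at nitrogen as it leaves carbon, or do the changes come one after the other? And where does the ring closure stand while this goes on?

Two conventions are needed for what comes next. For the bonds, bond orders are Wiberg bond orders in the IAO basis and charges are IAO charges. For the energies, barriers are counted from the minimum at the reactant end of the path; unless something else is named they are given in electronic energy, in the gas phase, at B3LYP-D3(BJ)/def2-SVP.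

The place to look at the start of the bond changes is the position of C7 between its old partner and its new one, and the gap between the two ring carbons. The calculation finds that at 1% of the stretch of the path in which the bonds change the electronic energy at B3LYP-D3(BJ)/def2-SVP in the gas phase is 32.2 kcal/mol above the minimum at the reactant end of the path, with C3-C5 at 2.40 Å (bond order 0.02), N1-C7 at 2.27 Å (0.14), C5-C7 at 1.57 Å (0.93).

Next comes the top of the path. The climb comes out as a 47.8 kcal/mol barrier in electronic energy above the minimum at the reactant end of the path at B3LYP-D3(BJ)/def2-SVP in the gas phase. On the same geometries the second method gives a 41.1 kcal/mol barrier in electronic energy above the minimum at the reactant end of the path at ωB97M-V/def2-TZVP//B3LYP-D3(BJ)/def2-SVP in the gas phase. As for its position, the transition state comes at 41% of the stretch of the path in which the bonds change.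

A little beyond the top, the thing to watch is again C7 and its two partners, with the ring carbons alongside. In the computed path, at 51% of the stretch of the path in which the bonds change the electronic energy at B3LYP-D3(BJ)/def2-SVP in the gas phase is 45.7 kcal/mol above the minimum at the reactant end of the path, with C3-C5 at 1.99 Å (bond order 0.37), N1-C7 at 1.64 Å (0.75), C5-C7 at 1.91 Å (0.51).

What remains is the sequence of the acid group's move. For its two bonds, along the path N1-C7 changes before C5-C7. For the ring closure set against the new bond to nitrogen, along the path C3-C5 lags behind N1-C7.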